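Let us write up the two molecules and look at what stands on the atoms that react. In `C=C[C:9](C(=O)OC)=[N+:6]=[N-:3]`, C9 carries a vinyl group and a methyl ester, and it is joined to N6, which in turn is joined to the end nitrogen N3. In `C[C:8]#[C:2]C(F)(F)F`, the triple bond C8-C2 has a methyl group on C8 and a trifluoromethyl group on C2. The two ends of the diazo unit are C9 and N3, and the two ends of the triple bond are C8 and C2.

Those ends can pair up in two ways, and each way closes a ring of five atoms: C9, N6, N3 and the two carbons of the old triple bond. On path 1, C9-C8 and N3-C2 form: `C=C[C:9](C(=O)OC)=[N+:6]=[N-:3].C[C:8]#[C:2]C(F)(F)F>>C=C[C@@:9]1(C(=O)OC)[N:6]=[N:3][C:2](C(F)(F)F)=[C:8]1C`. The ring carbon bonded to N3 then bears the trifluoromethyl group, and the ring carbon bonded to C9 bears the methyl group. On path 2, C9-C2 and N3-C8 form: `C=C[C:9](C(=O)OC)=[N+:6]=[N-:3].C[C:8]#[C:2]C(F)(F)F>>C=C[C@@:9]1(C(=O)OC)[N:6]=[N:3][C:8](C)=[C:2]1C(F)(F)F`. Here the methyl group stands on the ring carbon bonded to N3, and the trifluoromethyl group on the ring carbon bonded to C9. On each path C8-C2 drops from a triple to a double bond, C9-N6 drops to a single bond, and C9 ends up with four bonds: to the vinyl group, the ester, N6 and a ring carbon.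

The fork, then, is a matter of orientation. Does C9 meet the carbon with the methyl group or the carbon with the trifluoromethyl group? How far have the new bonds come at each transition state, how high is each barrier, and do the two paths stand apart?

We need one convention for what comes next: by bond order is meant the Wiberg bond order in the IAO basis, by charge the IAO charge, at B3LYP-D3(BJ)/def2-SVP. On each path the reacting atoms form a ring of five atoms at the transition state, and the carbonyl group on C9 is s-trans, its oxygen on the side of its bond to C9 away from the double bond C9-N6. The optimised structures have 2.32 Å for C9-C8 and 2.12 Å for N3-C2 at the transition state of path 1, and 2.28 Å for C9-C2 and 2.17 Å for N3-C8 at the transition state of path 2. Where do these structures stand along the way from the molecules to the ring? The transition state is early in both paths.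

Now the heights. Here the level is ωB97M-V/def2-TZVP//B3LYP-D3(BJ)/def2-SVP in the gas phase, energies are told in electronic energy and a barrier is measured from the separated molecules, save where something else is named. Set side by side, the barrier in electronic energy above the separated molecules at ωB97M-V/def2-TZVP//B3LYP-D3(BJ)/def2-SVP in the gas phase on path 2, 18.4 kcal/mol, and that on path 1, 17.8 kcal/mol, are about the same. What gap do we write between them? The barrier in electronic energy above the separated molecules at ωB97M-V/def2-TZVP//B3LYP-D3(BJ)/def2-SVP in the gas phase of path 1 and that of path 2 lie 0.6 kcal/mol apart, which counts as about the same. For the verdict, path 1 and path 2 lie too close to name a winner.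

Let us now take the transition states one question at a time. How do the two new bonds of path 2 stand against each other? At the transition state of path 2, N3-C8 and C9-C2 are about equally far along. What charge do we find on the diazo carbon? The charge on C9 at the transition state of path 2, -0.01 e, and that at the transition state of path 1, -0.02 e, are about the same. At the end nitrogen, the charge on N3 at the transition state of path 1, -0.03 e, is more positive than that at the transition state of path 2, -0.06 e. And what of the two carbons of the triple bond? Those carbons show C8 with a charge of 0.01 e at the transition state of path 1 and C2 with a charge of -0.15 e. Beside them we write C2 with a charge of -0.16 e at the transition state of path 2 and C8 with a charge of 0.01 e.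

The two products are `C=C[C@@]1(C(=O)OC)N=NC(C(F)(F)F)=C1C` and `C=C[C@@]1(C(=O)OC)N=NC(C)=C1C(F)(F)F`, isomers that differ in which ring carbon bears which group. For their energies, the reaction energy in electronic energy between the separate, relaxed molecules of the two sides at ωB97M-V/def2-TZVP//B3LYP-D3(BJ)/def2-SVP in the gas phase on path 1, -44.2 kcal/mol, is higher than that on path 2, -45.6 kcal/mol. Finally, we put the barriers up once more, at the level of the geometries: the barrier in electronic energy above the separated molecules at B3LYP-D3(BJ)/def2-SVP in the gas phase on path 2, 13.4 kcal/mol, and that on path 1, 13.6 kcal/mol, are about the same.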